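`CCOC(=O)[C:6]1=[CH:4][C:5](=O)[C@H:2]1F>>CCOC(=O)/[C:6]([CH:4]=[C:5]=O)=[CH:2]/F`

`O=[C:5]1[CH:4]=[C:6](c2ccncc2)[C@@H:2]1F>>O=[C:5]=[CH:4]/[C:6](c1ccncc1)=[CH:2]\F`

Read from left to right, both reactions drawn here are of one class: each is an electrocyclic ring opening of a cyclobutenone to a vinylketene.

The single change between the two structures is the group on C6: the ethoxycarbonyl member has an ethyl ester there, joined through its carbonyl carbon, and the 4-pyridyl member has a pyridine ring, joined through the ring carbon opposite its nitrogen. The rest of the skeleton is identical. Each reactant is a four-membered ring with a ketone carbon and one ring double bond. By the labels, C5 is the ketone carbon, C4 carries a hydrogen and is double-bonded to C6, and C2 carries a hydrogen and a fluorine and closes the ring between C5 and C6. In both reactions C5-C2 breaks, and no bond forms between atoms that are unbonded in the reactant. In the same step, C6-C2 rises to a double bond, C4-C6 drops to a single bond and C5-C4 rises to a double bond. The varied group stands on C6, which is next to C2, one end of the breaking bond. Each product is an open chain: C5 is the ketene carbon, bonded to its oxygen and to C4, and C6 carries the varied group and the fluorine-bearing alkene carbon C2.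

The geometries come from B3LYP-D3(BJ)/def2-SVP for both levels; the barriers are told in electronic energy, in the gas phase; gaps of 1.0 kcal/mol or less are left uncalled; both members' barriers are counted from the reactant at its lowest located minimum. At B3LYP-D3(BJ)/def2-SVP one finds a barrier of 32.1 kcal/mol for the ethoxycarbonyl member and of 33.8 kcal/mol for the 4-pyridyl member; between the two lies a gap of 1.7 kcal/mol, the ethoxycarbonyl member being the lower. The ethoxycarbonyl member comes to a barrier of 36.1 kcal/mol at ωB97M-V/def2-TZVP, the 4-pyridyl member to one of 36.9 kcal/mol, a gap of 0.8 kcal/mol: too close to call. Set against B3LYP-D3(BJ)/def2-SVP, ωB97M-V/def2-TZVP moves the ethoxycarbonyl member's barrier by +4.0 kcal/mol and the 4-pyridyl member's by +3.1 kcal/mol: the gap (the 4-pyridyl member's barrier less the ethoxycarbonyl member's) goes from +1.7 kcal/mol to +0.8 kcal/mol and so moves by 0.9 kcal/mol. Among 350 counted pairs that 307 reactions of the class form, a gap moves by 0.5 kcal/mol in the median where a barrier moves by 3.1 kcal/mol (sizes alone), and by 0.9 kcal/mol or less in eight pairs of ten; 237 of the pairs have a gap that is called at B3LYP-D3(BJ)/def2-SVP: at ωB97M-V/def2-TZVP the order is kept in 192 of these, turned round in none and too close to call in 45; this pair is among those counted. Should a further pair of this class come up, the gap at B3LYP-D3(BJ)/def2-SVP stands for the gap at ωB97M-V/def2-TZVP, give or take 0.9 kcal/mol in eight cases of ten; a single barrier is another matter: its median move, 3.1 kcal/mol, is at least twice the gap's, 0.5 kcal/mol; none of these numbers says how accurate either level is. Worked on this pair: a move of 0.9 kcal/mol, within the 0.9 kcal/mol that eight of ten keep; and the order that is called at B3LYP-D3(BJ)/def2-SVP cannot be called at ωB97M-V/def2-TZVP.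

How often such an estimate holds was counted on some computed cases of the class; for further cases it may hold less often.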